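`O=[C:8]=[CH:1]F.C1CC1[CH:6]=[O:2]`

Two bonds to make here: C1-C6 forms, joining the two molecules carbon to carbon, and C8-O2 forms, joining them carbon to oxygen. Two double bonds go down in the drawing: C1-C8 drops to a single bond, and C6-O2 drops to a single bond. Nothing breaks outright, and every atom of both molecules ends up in the one product.

Molecule one is fluoroketene, `O=[C:8]=[CH:1]F`. C8 is the central carbon of the chain, double-bonded on one side to an unlabelled oxygen and on the other to C1. C1 carries the fluorine and one hydrogen.

Molecule two is cyclopropanecarbaldehyde, `C1CC1[CH:6]=[O:2]`. C6 is the aldehyde carbon: it carries one hydrogen, is double-bonded to O2, and is attached directly to one carbon of the cyclopropyl ring. None of the bonds in that ring changes.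

The product is `O=[C:8]1[C@H:1](F)[C@H:6](C2CC2)[O:2]1`. It holds a four-membered ring, and that ring is a cyclic ester. Going round it: C8, C1, C6, O2, and back to C8. The unlabelled oxygen stays on C8, outside the ring, as the carbonyl oxygen. O2 was the aldehyde oxygen and is now the ring oxygen, bonded to both C6 and C8. The fluorine stays on C1, along with its hydrogen, and C1 now lies between the carbonyl carbon C8 and C6. The cyclopropyl group stays on C6, along with its hydrogen, so fluorine and cyclopropyl end up on neighbouring ring carbons. The drawing gives a defined configuration at both C1 and C6.

A card of this reaction's class is counted over 30 reactions that we have computed ourselves, each with a path that joins its two ends; each is, as drawn, a [2+2] cycloaddition of a ketene with a carbonyl compound to a beta-lactone; all of them pair a monosubstituted ketene with an aliphatic aldehyde, and have 7 to 9 non-hydrogen atoms in all. A barrier counts from the separated molecules; all energies are electronic, at ωB97M-V/def2-TZVP//B3LYP-D3(BJ)/def2-SVP in the gas phase. Eight of ten barriers of the card lie between 11.7 kcal/mol and 23.1 kcal/mol; the median is 18.2 kcal/mol. The card's test on itself: each member is left out in turn and given the median of the others; the mean absolute error is 3.0 kcal/mol, and 50% of the estimates lie within two kcal/mol. This reaction's own estimate, made without it, is 18.3 kcal/mol. The barrier from the calculation itself is 17.9 kcal/mol. Among the card's barriers this one lies inside the span that holds eight of ten. At 0.4 kcal/mol too high, the estimate's miss is smaller than the card's mean error of 3.0 kcal/mol. At the saddle point, C1-C6 measures 2.32 Å to 2.46 Å in eight of ten of the card's reactions, 2.39 Å by the card's estimate and 2.46 Å in the calculation; C8-O2 measures 1.59 Å to 1.80 Å in eight of ten of the card's reactions, 1.75 Å by the card's estimate and 1.54 Å in the calculation. By how far its bonds have changed, this is a central transition state.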